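On seeing `CO[C:3](=O)[C@@:9]1(C)[CH:4]=[CH:2][C:7](C(F)F)=[CH:1]1>>CO[C:3](=O)[C@H:1]1[C:9](C)=[CH:4][CH:2]=[C:7]1C(F)F`, the forecaster thought of the ester group as the part that would travel. The step drawn here, read from left to right, is a [1,5]-sigmatropic shift of an acyl group around a cyclopentadiene ring.

The drawing on the left has a ring of five carbons: C9, C4, C2, C7 and C1. C9 is the saturated ring carbon, and it carries the methyl group and the ester group, whose carbonyl carbon is C3. The difluoromethyl group stands on C7, and the double bonds of the ring lie at C2-C4 and C1-C7. C1 is a ring neighbour of C9, so the ester group moves by one ring position. In the drawing on the right, C3-C9 breaks and C3-C1 forms. C1-C7 and C2-C4 drop to single bonds, while C9-C4 and C7-C2 rise to double bonds. The methyl group stays on C9, the difluoromethyl group stays on C7, and the ester group keeps its methoxy group.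

The forecaster pictured a single transition state in which C3 would bridge C9 and C1 at once. It reasoned that carbon groups should migrate reluctantly on such a ring, because the migrating carbon would have to bond to two ring atoms with a poorly directed orbital. The forecaster argued that an ester group should be better suited to the task. Its carbonyl carbon was thought to be electron-poor, and the forecaster pictured the carbon-oxygen pi bond lying parallel to the ring pi system at the bridging geometry. The diene could then donate into that bond while the carbonyl could donate back. That extra interaction should bring the barrier beneath what a methyl or other alkyl group would need, but the step should still demand the stretching of a sigma bond. The forecaster judged the barrier from these two considerations.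

The forecaster expected the product to lie downhill, since C9 would become an alkene carbon bearing the methyl group and the diene would be more substituted. It reasoned that the breaking C3-C9 should then be shorter than the forming C3-C1 at the transition state. The forecaster concluded that the bridging geometry would be nearly symmetric and the transition state central.

How high is the climb? Here the level is ωB97M-V/def2-TZVP//B3LYP-D3(BJ)/def2-SVP in the gas phase, energies are told in electronic energy and a barrier is measured from the minimum at the reactant end of the path, save where something else is named. The computed climb comes out as a 29.8 kcal/mol barrier at ωB97M-V/def2-TZVP//B3LYP-D3(BJ)/def2-SVP in the gas phase, in electronic energy, above the minimum at the reactant end of the path. The blind forecast of 26.0 kcal/mol for the barrier in electronic energy above the minimum at the reactant end of the path at ωB97M-V/def2-TZVP//B3LYP-D3(BJ)/def2-SVP in the gas phase turned out 3.8 kcal/mol too low. Across the whole step the calculation gives a -4.5 kcal/mol reaction energy at ωB97M-V/def2-TZVP//B3LYP-D3(BJ)/def2-SVP in the gas phase, in electronic energy, between the minima at the two ends of the path. The path has a single stage.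

The next question is the geometry of the saddle point, taken one bond at a time. The breaking bond shows a C3-C9 distance of 1.53 Å at the reactant end of the path and a C3-C9 distance of 1.90 Å at the transition state. The forecast of 2.05 Å for C3-C9 turned out 0.15 Å too long, which counts as a hit. For the forming bond the optimised structures have a C3-C1 distance of 1.52 Å at the product end of the path and a C3-C1 distance of 1.91 Å at the transition state. The forecast of 2.25 Å for C3-C1 turned out 0.34 Å too long.

Distances are one measure of the saddle point, and bond orders are another. Bond orders are Wiberg bond orders in the IAO basis and charges are IAO charges, at B3LYP-D3(BJ)/def2-SVP. What do the two bonds at C3 carry at this point? The calculation finds a C3-C1 bond order of 0.40 at the transition state and a C3-C9 bond order of 0.43. Around the ring stand a C9-C4 bond order of 1.30 and a C7-C2 bond order of 1.37. Two other ring bonds have a C1-C7 bond order of 1.34 and a C2-C4 bond order of 1.48.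

How far have the two bonds at C3 come? C3-C1 has made 43% of its change in bond order, and C3-C9 has made 54% of its change in bond order. The two forming and breaking bonds have made 48% of their change in bond order on average. On the position of the saddle point along the path, the blind forecast that the transition state would be central holds: the transition state is central.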